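Two new bonds have to be made in `C/[CH:2]=[CH:7]/[CH:5]=[CH2:9].C[C:8](C(=O)C(F)(F)F)=[CH2:1]>>C[C@@H:2]1[CH:7]=[CH:5][CH2:9][C@:8](C)(C(=O)C(F)(F)F)[CH2:1]1`: C9-C8 and C2-C1. No bond in the drawing is broken outright. The drawn bond pattern shifts along the chain as well: C9-C5 drops to a single bond, C7-C2 drops to a single bond, C8-C1 drops to a single bond, and C5-C7 rises to a double bond. C9 and C1 are methylene ends, C2 carries a methyl group, and C8 carries both a methyl group and the trifluoroacetyl group. Once C9-C8 and C2-C1 are closed, the atoms C2, C7, C5, C9, C8 and C1 make up a six-membered ring, with its one remaining double bond at C5-C7. The step drawn here, read from left to right, is a Diels-Alder reaction. The saddle point treated here is endo, with the carbonyl of the trifluoroacetyl group s-cis to the C8-C1 double bond, and its reacting atoms form a ring of six atoms.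

The structures leave several matters open. How high does this saddle point stand? How does that number respond when the level of theory changes and the geometries stay as they are? How far does the medium move it? And what reaction energy closes the step?

One saddle point can carry several correct numbers, and each of them has to name its terms. Here, energies are given in electronic energy at ωB97M-V/def2-TZVP//B3LYP-D3(BJ)/def2-SVP in the gas phase and a barrier is counted from the separated molecules, unless something else is named. On these terms the calculation arrives at a 16.3 kcal/mol barrier above the separated molecules, in electronic energy at ωB97M-V/def2-TZVP//B3LYP-D3(BJ)/def2-SVP in the gas phase.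

The level of theory is the next thing to vary, on structures left untouched. Set side by side, with the saddle point and the minima on both sides kept as optimised at B3LYP-D3(BJ)/def2-SVP, the barrier in electronic energy above the separated molecules in the gas phase comes to 8.9 kcal/mol at B3LYP-D3(BJ)/def2-SVP, 15.8 kcal/mol at M06-2X/def2-TZVP, 17.2 kcal/mol at ωB97X-D/def2-TZVP and 16.3 kcal/mol at ωB97M-V/def2-TZVP. Each single-point level can also be set against the level that produced the geometries. For the first pairing, going from B3LYP-D3(BJ)/def2-SVP to M06-2X/def2-TZVP//B3LYP-D3(BJ)/def2-SVP, in electronic energy in the gas phase, raises the barrier, counted from the separated molecules, by 6.9 kcal/mol. For the second pairing, going from B3LYP-D3(BJ)/def2-SVP to ωB97X-D/def2-TZVP//B3LYP-D3(BJ)/def2-SVP, in electronic energy in the gas phase, raises the barrier, counted from the separated molecules, by 8.3 kcal/mol.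

The medium comes last, with two continuum models for each of two solvents. For the first solvent, the barrier, counted from the separated molecules, moves by 0.2 kcal/mol on the way from the gas phase into a conductor-like polarizable continuum model of toluene, at B3LYP-D3(BJ)/def2-SVP, in electronic energy: the two values count as about the same. With its second model, the barrier, counted from the separated molecules, moves by 0.3 kcal/mol on the way from the gas phase into the SMD (solvation model based on density) continuum model of toluene, at B3LYP-D3(BJ)/def2-SVP, in electronic energy: the two values count as about the same. Turning to the other solvent, the barrier, counted from the separated molecules, moves by 0.6 kcal/mol on the way from the gas phase into a conductor-like polarizable continuum model of acetonitrile, at B3LYP-D3(BJ)/def2-SVP, in electronic energy: the two values count as about the same. With its second model, the barrier, counted from the separated molecules, moves by 0.5 kcal/mol on the way from the gas phase into the SMD (solvation model based on density) continuum model of acetonitrile, at B3LYP-D3(BJ)/def2-SVP, in electronic energy: the two values count as about the same.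

What remains is where the step leads, which is the ring of `C[C@@H]1C=CC[C@](C)(C(=O)C(F)(F)F)C1`. The step has a reaction energy that comes to -36.2 kcal/mol between the minima at the two ends of the path, in electronic energy at ωB97M-V/def2-TZVP//B3LYP-D3(BJ)/def2-SVP in the gas phase. It also has a reaction energy that comes to -31.9 kcal/mol between the minima at the two ends of the path, in electronic energy at B3LYP-D3(BJ)/def2-SVP in the gas phase.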